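What barrier does the step `C/[C:4](=[CH:9]/[C:6](CC#N)=[O:5])[O:1][SiH3:3]>>C[C:4](/[CH:9]=[C:6](/CC#N)[O:5][SiH3:3])=[O:1]` have, where does it stand among the steps of its class, and what is to be allowed for on a next step of that class?

The bond O5-Si3 has to form and the bond O1-Si3 has to break. The step drawn here, read from left to right, is a 1,5-shift of a silyl group between the two oxygens of a silyl enol ether of a 1,3-dicarbonyl compound.

In the reactant, Si3 bears three hydrogens and is joined to O1, and O1 is joined to C4. C4 also carries a methyl group and stands in a double bond to C9. C9 bears one hydrogen and is joined to C6. C6 is a ketone carbon: it carries O5 as its carbonyl oxygen, and also a methylene group that ends in a cyano group. In the product, O5 bears the silyl group and O1 is a carbonyl oxygen on C4. C4-O1 rises to a double bond, and O5-C6 drops to a single bond. C6-C9 rises to a double bond, and C9-C4 drops to a single bond.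

Electronic energies in the gas phase, barriers from the reactant at its lowest located minimum; both levels on geometries from B3LYP-D3(BJ)/def2-SVP. At M06-2X/def2-TZVP this step's barrier is 5.6 kcal/mol, at ωB97M-V/def2-TZVP 4.5 kcal/mol: a move by -1.1 kcal/mol. That move has a median of -1.1 kcal/mol in its class (151 steps computed alike) and runs from -1.7 kcal/mol to -0.5 kcal/mol in eight of ten: this step lies inside that span. With the median of the class added, the barrier at M06-2X/def2-TZVP met the one at ωB97M-V/def2-TZVP within 0.6 kcal/mol in eight of ten or more of the counted steps; the same sum and allowance serve for a next step computed alike. If nothing is added, this step's barrier at M06-2X/def2-TZVP is 1.1 kcal/mol off the one at ωB97M-V/def2-TZVP; the class's median added gives a sum of 4.5 kcal/mol, 0.0 kcal/mol away: within the allowance. This step does not belong to the 151 steps counted.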